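Question: by which four paths can `F[C:6]([CH:2]=[CH2:9])=[CH2:1]` and `O=C1OCC[C:4]1=[CH2:3]` join to a new ring, and what does each path show at its transition state?

The bonds change in a ring of six reacting atoms: C9, C2, C6 and C1 of the fluorinated partner, C3 and C4 of the lactone partner. C6 bears the fluorine, and C1 and C9 are the two methylene ends of that chain. C3 is the methylene end outside the lactone ring, and C4 is the ring carbon next to the carbonyl group. In every path C2-C6 rises to a double bond, while C9-C2, C6-C1 and the bond between C3 and C4 each drop to a single bond.

The fork lies in which end meets which. In the two meta paths the new bonds are C9-C3 and C1-C4, written out as `F[C:6]([CH:2]=[CH2:9])=[CH2:1].O=C1OCC[C:4]1=[CH2:3]>>O=C1OCC[C@@:4]12[CH2:1][C:6](F)=[CH:2][CH2:9][CH2:3]2`. In the two para paths the new bonds are C9-C4 and C1-C3, which gives `O=C1OCC[C@@]12CC=C(F)CC2`. Each pairing exists in an endo and an exo form. Which of the two new bonds has come further in each path? How high is each barrier?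

A word on terms: charges are IAO charges and bond orders are Wiberg bond orders in the IAO basis, at B3LYP-D3(BJ)/def2-SVP.

Take the endo meta path. Its saddle point has lengths of 2.08 Å for C9-C3 and 2.50 Å for C1-C4 at the transition state of the endo meta path, and C9-C3 is further along than C1-C4 at the transition state of the endo meta path. In the endo para path, C9-C4 at the transition state of the endo para path, 2.53 Å, is longer than C1-C3, 2.08 Å, and at the transition state of the endo para path, C9-C4 is less advanced than C1-C3. For the exo para path the optimised structure has lengths of 2.50 Å for C9-C4 and 2.09 Å for C1-C3 at the transition state of the exo para path, and C1-C3 is further along than C9-C4 at the transition state of the exo para path. As for the exo meta path, C1-C4 at the transition state of the exo meta path, 2.47 Å, is longer than C9-C3, 2.09 Å, and at the transition state of the exo meta path, C9-C3 is further along than C1-C4. On the place of the saddle points along the way, the transition state is early in all four paths.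

Now the heights. Throughout, energies are given in electronic energy at ωB97M-V/def2-TZVP//B3LYP-D3(BJ)/def2-SVP in the gas phase, unless something else is named, and a barrier is counted from the separated molecules. The endo meta path has a barrier on the endo meta path of 20.0 kcal/mol in electronic energy above the separated molecules at ωB97M-V/def2-TZVP//B3LYP-D3(BJ)/def2-SVP in the gas phase. The endo para path comes to a barrier on the endo para path of 19.2 kcal/mol in electronic energy above the separated molecules at ωB97M-V/def2-TZVP//B3LYP-D3(BJ)/def2-SVP in the gas phase. The exo para path shows a barrier on the exo para path of 18.4 kcal/mol in electronic energy above the separated molecules at ωB97M-V/def2-TZVP//B3LYP-D3(BJ)/def2-SVP in the gas phase. For the exo meta path the calculation finds a barrier on the exo meta path of 18.0 kcal/mol in electronic energy above the separated molecules at ωB97M-V/def2-TZVP//B3LYP-D3(BJ)/def2-SVP in the gas phase. Across the four there is a range of 2.0 kcal/mol between the lowest and the highest value of the barrier in electronic energy above the separated molecules at ωB97M-V/def2-TZVP//B3LYP-D3(BJ)/def2-SVP in the gas phase in the series.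

For the verdict, the two exo paths are set side by side: the barrier in electronic energy above the separated molecules at ωB97M-V/def2-TZVP//B3LYP-D3(BJ)/def2-SVP in the gas phase of the exo para path and that of the exo meta path lie 0.4 kcal/mol apart, which counts as about the same. In the calculation, the exo meta path and the exo para path lie too close to name a winner. Within the meta pairing, going from the exo meta path to the endo meta path raises the barrier in electronic energy above the separated molecules at ωB97M-V/def2-TZVP//B3LYP-D3(BJ)/def2-SVP in the gas phase by 2.0 kcal/mol, from 18.0 kcal/mol to 20.0 kcal/mol. Within the para pairing, the barrier in electronic energy above the separated molecules at ωB97M-V/def2-TZVP//B3LYP-D3(BJ)/def2-SVP in the gas phase on the endo para path, 19.2 kcal/mol, and that on the exo para path, 18.4 kcal/mol, are about the same.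

What sets the transition states apart? One place to look is C1, the methylene end next to the carbon with the fluorine; in rising order of the charge on C1 at the transition state: the endo meta path, -0.33 e, and the exo meta path, -0.32 e, about the same; the endo para path, -0.29 e, and the exo para path, -0.29 e, about the same. And do the products differ in energy? The computed values stand in rising order of the reaction energy in electronic energy between the separate, relaxed molecules of the two sides at ωB97M-V/def2-TZVP//B3LYP-D3(BJ)/def2-SVP in the gas phase: the endo para path, -48.3 kcal/mol, and the exo para path, -48.3 kcal/mol, and the endo meta path, -48.1 kcal/mol, and the exo meta path, -48.1 kcal/mol, about the same.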